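We start with the ring of five atoms in which the bonds change, and we write the whole reaction on the board: `N#Cc1cccc([C:6]#[N+:8][O-:2])c1.C/[CH:1]=[CH:4]\C=O>>C[C@@H:1]1[O:2][N:8]=[C:6](c2cccc(C#N)c2)[C@@H:4]1C=O`. As drawn, from left to right, this step is a 1,3-dipolar cycloaddition of a nitrile oxide to an alkene. Partner A is `N#Cc1cccc([C:6]#[N+:8][O-:2])c1`, which bears O2, C6 and N8, and partner B is `C/[CH:1]=[CH:4]\C=O`, which bears C1 and C4.

Walking round the ring in the product, we go from C1 to O2, on to N8, on to C6, on to C4 and back to C1. Two of those links are new: C6-C4 forms and O2-C1 forms. C4-C1 drops to a single bond. C6-N8 is drawn triple on the left and double on the right.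

Now the neighbours of the reacting atoms. C6 carries a benzene ring, and that ring bears a cyano group. C4 carries the aldehyde group, and C1 carries a methyl group. This leaves us with several open questions. Does C4 meet C6 at the same moment as C1 meets O2, or does one new bond run ahead of the other? How much of the change is done by the time we reach the top? And how high is that top?

Let us go to the saddle point. The optimised structure has lengths of 2.27 Å for C6-C4 and 2.17 Å for O2-C1 at the transition state. Beside these we write a C6-C4 distance of 1.52 Å at the product end of the path and an O2-C1 distance of 1.45 Å.

To say how far each bond has come, we need a common measure. Bond orders are Wiberg bond orders in the IAO basis and charges are IAO charges, at B3LYP-D3(BJ)/def2-SVP. C6-C4 has made 29% of its change in bond order at the transition state, and O2-C1 has made 30% of its change in bond order. At the transition state, O2-C1 and C6-C4 are about equally far along, and along the path C6-C4 and O2-C1 change together. Along the path the bonds change in one stage, with a synchronicity of 0.98 at the transition state. The saddle point is early.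

What of the bonds that the partners bring with them? We find C6-N8 with a bond order of 2.07 at the transition state, C4-C1 with a bond order of 1.50 and N8-O2 with a bond order of 1.39.

What moves as the system crosses the saddle? The calculation has a single imaginary frequency of 399i cm-1, and of the stretching of the two forming bonds in the imaginary mode, C6-C4 makes up 56%.

Now the height of the climb. Unless something else is named, barriers are counted from the complex of the two partners and given in electronic energy, in the gas phase, at ωB97M-V/def2-TZVP//B3LYP-D3(BJ)/def2-SVP. For this step the calculation arrives at a barrier of 17.5 kcal/mol above the complex of the two partners, in electronic energy at ωB97M-V/def2-TZVP//B3LYP-D3(BJ)/def2-SVP in the gas phase.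

What does it cost to bend each partner into shape? The electronic distortion energy of partner B at B3LYP-D3(BJ)/def2-SVP in the gas phase, 6.6 kcal/mol, is smaller than that of partner A, 19.8 kcal/mol. Facing those costs stands an electronic interaction energy of -20.4 kcal/mol between the two distorted partners at the transition state at B3LYP-D3(BJ)/def2-SVP in the gas phase.

And where does the step end? We close the board with a reaction energy that comes to -41.1 kcal/mol between the minima at the two ends of the path, in electronic energy at ωB97M-V/def2-TZVP//B3LYP-D3(BJ)/def2-SVP in the gas phase.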